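`Fc1ccccc1[C:9]#[N+:4][O-:6].FC(F)(F)[C:1]#[CH:8]`

Five atoms make up the ring in which the bonds change, C9, N4, O6, C1 and C8, and the reaction as drawn with its labels is `Fc1ccccc1[C:9]#[N+:4][O-:6].FC(F)(F)[C:1]#[CH:8]>>Fc1ccccc1-[c:9]1[n:4][o:6][c:1](C(F)(F)F)[cH:8]1`. The step drawn here, read from left to right, is a 1,3-dipolar cycloaddition of a nitrile oxide to an alkyne.

On the left, C9 carries the fluorophenyl ring and is triply bonded to N4, which bears a formal positive charge, and N4 is joined to O6, which bears a formal negative charge. In the other partner, C1 carries the trifluoromethyl group and C8 carries the hydrogen, with a triple bond between the two. On the right, C9 is joined to C8 and O6 to C1, so the five atoms now stand in one ring that holds N4 and O6 side by side. Two bonds form, C9-C8 and O6-C1.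

The path runs in one stage. Where does the transition state lie between the two partners and the ring? The transition state is reached at 25% of the stretch of the path in which the bonds change.

By bond order is meant the Wiberg bond order in the IAO basis, by charge the IAO charge. How far have C9-C8 and O6-C1, taken as a pair, moved in bond order at the transition state? The two forming bonds have made 19% of their change in bond order at the transition state, on average: by that measure (under 40% early, over 60% late) it is early; where it lies on the way, in per cent of the stretch, is another measure.

The energy of that point comes next. Here the level is B3LYP-D3(BJ)/def2-SVP in the gas phase, energies are told in electronic energy and a barrier is measured from the complex of the two partners, save where something else is named. How high does the transition state stand above the two partners in their complex? The calculation gives a 13.5 kcal/mol barrier at B3LYP-D3(BJ)/def2-SVP in the gas phase, in electronic energy, above the complex of the two partners. Alongside it stands a 15.6 kcal/mol barrier at ωB97M-V/def2-TZVP//B3LYP-D3(BJ)/def2-SVP in the gas phase, in electronic energy, above the complex of the two partners.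

The atoms to watch beyond that point are C9 and C8, and O6 and C1. What separates each pair at the next point of the path? 49% of the way along the stretch of the path in which the bonds change, the electronic energy at B3LYP-D3(BJ)/def2-SVP in the gas phase lies 3.8 kcal/mol above the complex of the two partners; C9-C8 measures 1.93 Å (bond order 0.65), O6-C1 measures 2.07 Å (0.47).

In the ring as drawn, O6 stands between N4 and C1, and C8 between C1 and C9. What lengths and bond orders do C9-C8 and O6-C1 carry toward the close of the stretch? 96% of the way along that stretch, the energy lies at -58.1 kcal/mol; C9-C8 measures 1.50 Å (bond order 1.16), O6-C1 measures 1.48 Å (1.03). The path goes on beyond the point at 96% of that stretch: the energy there is still 20.9 kcal/mol above the minimum at the product end of the path. The calculation finds a -79.0 kcal/mol reaction energy at B3LYP-D3(BJ)/def2-SVP in the gas phase, in electronic energy, between the minima at the two ends of the path.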